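`C1CC1[N+:7](=[CH2:5])[O-:6].O=C/[CH:1]=[CH:4]/C(F)(F)F>>O=C[C@H:1]1[CH2:5][N:7](C2CC2)[O:6][C@@H:4]1C(F)(F)F`

`C=CC[N+:7](=[CH2:5])[O-:6].O=C/[CH:1]=[CH:4]/C(F)(F)F>>C=CC[N:7]1[CH2:5][C@H:1](C=O)[C@@H:4](C(F)(F)F)[O:6]1`

The two reactions shown share their class: either one, taken from left to right as drawn, is a 1,3-dipolar cycloaddition of a nitrone to an alkene.

The single change between the two structures is the group on N7: a cyclopropyl group in the cyclopropyl member, an allyl group in the allyl member. The left-hand side of each reaction holds two molecules. One is a nitrone, in which N7 carries a formal positive charge and is joined by a double bond to the methylene carbon C5 and by a single bond to O6, which carries a formal negative charge. The other is an alkene with the double bond C1-C4, a formyl group on C1 and a trifluoromethyl group on C4. The right-hand side of each reaction holds one neutral molecule, with a five-membered ring of the atoms N7, C5, C1, C4 and O6. In both members, C5-C1 and O6-C4 are new bonds. C5-N7 drops to a single bond, C1-C4 drops to a single bond, and the formal charges on N7 and O6 are gone. The changed group sits directly on N7 on both sides, and N7 is itself an atom of C5-N7. In the cyclopropyl member, a carbon of the three-membered ring is bonded to N7. In the allyl member, a methylene carbon is bonded to N7 and separates it from the group's carbon-carbon double bond. On the right-hand side, N7 is a ring atom next to C5 and O6, each of which holds one of the new bonds.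

Two reaction energies within 1.0 kcal/mol of each other are too close to call; otherwise the more negative one is named as the lower; gas phase and electronic energy are common to the four reaction energies; structures are not part of the comparison: reactants and products are those optimised at B3LYP-D3(BJ)/def2-SVP for both levels; either member's reaction energy is a difference between the separate, relaxed molecules of the two sides: right-hand side less left-hand side.

At B3LYP-D3(BJ)/def2-SVP, -31.0 kcal/mol is computed as the reaction energy of the cyclopropyl member, -32.2 kcal/mol as that of the allyl member: the allyl member is lower in reaction energy by 1.2 kcal/mol.

The reaction energies at ωB97M-V/def2-TZVP are -34.7 kcal/mol (the cyclopropyl member) and -35.2 kcal/mol (the allyl member), 0.5 kcal/mol from each other: no lower member is named.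

Subtracting the cyclopropyl member's reaction energy from the allyl member's gives the energy of a formal exchange: the allyl member's reaction forwards, the cyclopropyl member's backwards.

The shifts from B3LYP-D3(BJ)/def2-SVP to ωB97M-V/def2-TZVP are -3.7 kcal/mol (the cyclopropyl member) and -3.0 kcal/mol (the allyl member); the difference reads -1.2 kcal/mol at B3LYP-D3(BJ)/def2-SVP and -0.5 kcal/mol at ωB97M-V/def2-TZVP and so changes by 0.7 kcal/mol.

From 643 reactions of this class 534 pairs were formed and counted: a reaction energy shifts by 3.7 kcal/mol in the median, a difference by 0.8 kcal/mol (sizes only); eight in ten differences change by 1.6 kcal/mol at most; of 385 pairs with a lower member at B3LYP-D3(BJ)/def2-SVP, that member is still the lower at ωB97M-V/def2-TZVP in 341, the other one in 1, and the call is too close in 43; this pair was itself counted for the class.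

Looking ahead to the next pair of this class, no correction is applied: the difference at B3LYP-D3(BJ)/def2-SVP is taken over at ωB97M-V/def2-TZVP, and eight times out of ten that misses by 1.6 kcal/mol or less; of the 385 ranked pairs the ranking survives in 341; for a single reaction energy the median shift is 3.7 kcal/mol: at least twice a difference's 0.8 kcal/mol; the counts compare one setting with the other and give no verdict on either level.

For this pair the rule is off by 0.7 kcal/mol, a miss within the 1.6 kcal/mol that covers eight pairs in ten; at B3LYP-D3(BJ)/def2-SVP the lower reaction energy belongs to the allyl member; at ωB97M-V/def2-TZVP the call is too close.

How often such an estimate holds was counted on some computed cases of the class; for further cases it may hold less often.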